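`C[N+:3](C)([O-:2])[CH2:9][C:8]#[C:1]c1ccccc1Cl>>C[N:3](C)[O:2][C:1](c1ccccc1Cl)=[C:8]=[CH2:9]`

`C[N+:3](C)([O-:2])[CH2:9][C:8]#[C:1]C1CCCC1>>C[N:3](C)[O:2][C:1](C1CCCC1)=[C:8]=[CH2:9]`

As drawn, from left to right, either reaction is a [2,3] shift of propargylamine N-oxides to O-allenyl hydroxylamines.

The single change between the two structures is the group on C1: a 2-chlorophenyl ring in the 2-chlorophenyl member, a cyclopentyl ring in the cyclopentyl member. The remaining atoms of the two reactants are the same. In each reactant, N3 carries two methyl groups, the oxygen O2 and the methylene carbon C9, with a formal positive charge on N3 and a formal negative charge on O2. C9 is bonded to the alkyne carbon C8, and C8 is triply bonded to C1. In both reactions the C1-O2 bond forms and the C9-N3 bond breaks. C8-C9, single in the reactant, rises to a double bond, and C1-C8, triple in the reactant, is drawn double in the product. The changed group sits directly on a reacting atom: C1, which gains the bond to O2. In the 2-chlorophenyl member, the chlorine stands on the ring carbon next to the one bonded to C1. Each product is an uncharged allene built on C1, C8 and C9, with C9 as a terminal methylene; C1 bears the changed group and O2, and O2 stays bonded to N3.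

The geometries come from B3LYP-D3(BJ)/def2-SVP for both kinds of energy, the harmonic frequencies from the same level; which barrier is the lower is said only for gaps over 1.0 kcal/mol; the zero of both barriers is the reactant at its lowest located minimum; the numbers compared are barriers at B3LYP-D3(BJ)/def2-SVP in the gas phase; to get the zero-point-corrected energy, the harmonic vibrations' zero-point energy is added to the electronic energy.

The 2-chlorophenyl member's barrier stands at 15.0 kcal/mol and the cyclopentyl member's at 13.1 kcal/mol in electronic energy; the gap is 1.9 kcal/mol, and the lower barrier is the cyclopentyl member's.

In the zero-point-corrected energy the barrier is 13.0 kcal/mol for the 2-chlorophenyl member and 11.5 kcal/mol for the cyclopentyl member; the cyclopentyl member's is the lower by 1.5 kcal/mol.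

From electronic energy to the zero-point-corrected energy the 2-chlorophenyl member's barrier moves by -2.0 kcal/mol and the cyclopentyl member's by -1.6 kcal/mol; the gap between the two, counted as the cyclopentyl member's barrier less the 2-chlorophenyl member's, changes from -1.9 kcal/mol to -1.5 kcal/mol, by 0.4 kcal/mol.

With 46 pairs of 36 reactions of this class counted, a barrier's move has a median size of 1.7 kcal/mol, a gap's move one of 0.1 kcal/mol, and eight of ten gaps move by no more than 0.1 kcal/mol; of the 18 pairs whose gap is called in electronic energy, the order in the zero-point-corrected energy is the same in 16, the reverse in none and too close to call in 2; this pair is one of those counted.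

For a further pair of this class, take the gap in electronic energy as the estimate of the gap in the zero-point-corrected energy, usually to within 0.1 kcal/mol; against a gap's 0.1 kcal/mol, a barrier's own median move is 1.7 kcal/mol: twice as much or more; these numbers leave aside how near the harmonic treatment comes to the truth.

The gap of this pair moves by 0.4 kcal/mol, which lies beyond the 0.1 kcal/mol that covers eight cases of ten; the cyclopentyl member has the lower barrier in electronic energy and in the zero-point-corrected energy alike: the order holds.

How often such an estimate holds was counted on some computed cases of the class; for further cases it may hold less often.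

On the same geometries the more reliable ωB97M-V/def2-TZVP gives electronic barriers of 24.9 kcal/mol for the 2-chlorophenyl member and 22.5 kcal/mol for the cyclopentyl member.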